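I start with the drawing, and I write out the 3-furyl member: `C/[N+:9]([CH2-:8])=[CH:3]\C.c1cc(C[C:4]#[CH:1])co1>>C[N:9]1[CH2:8][C:4](Cc2ccoc2)=[CH:1][C@H:3]1C`. The methoxycarbonyloxy member is drawn the same way: `C/[N+:9]([CH2-:8])=[CH:3]\C.COC(=O)OC[C:4]#[CH:1]>>COC(=O)OC[C:4]1=[CH:1][C@H:3](C)[N:9](C)[CH2:8]1`. The partner `[CH2-:8]/[N+:9](C)=[CH:3]/C` is common to both, and I read it as an azomethine ylide. C8 is a methylene end with the formal negative charge. N9 has the formal positive charge and a methyl group. C3 carries a methyl group and is double-bonded to N9. On the alkyne, C1 bears a hydrogen and C4 bears a methylene.

Two bonds form: C3-C1 and C8-C4. C3-N9 drops to a single bond, and C1-C4 drops from a triple to a double bond. The product has a ring of five atoms: N9, C8, C4, C1 and C3.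

Now the one change. It is the group on the methylene: a 3-furyl ring in one member, a methoxycarbonyloxy group in the other. That methylene stands next to C4, an atom that gains a bond. The group itself stands one atom further off and touches no reacting atom.

What should that do to the barrier? The forecaster reasoned that neither group could act on the triple bond through conjugation. It reasoned that the carbonate oxygen would draw density from the propargylic carbon by induction. That pull should bring the ylide in more easily. The forecaster thought the 3-furyl group would be roughly neutral through the methylene. The forecaster expected the methoxycarbonyloxy member to have the lower barrier. It expected a small gap because the effect would be only inductive through one methylene.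

Here the level is ωB97M-V/def2-TZVP//B3LYP-D3(BJ)/def2-SVP in the gas phase, energies are told in electronic energy and a barrier is measured from the separated molecules, save where something else is named. On the direction of the effect, the blind forecast that the methoxycarbonyloxy member would have the lower barrier holds: the barrier in electronic energy above the separated molecules at ωB97M-V/def2-TZVP//B3LYP-D3(BJ)/def2-SVP in the gas phase for the 3-furyl member, -2.9 kcal/mol, is higher than that for the methoxycarbonyloxy member, -5.3 kcal/mol. The blind forecast of 1.5 kcal/mol for the gap by which the methoxycarbonyloxy member would lie below the other, both barriers taken in electronic energy above the separated molecules at ωB97M-V/def2-TZVP//B3LYP-D3(BJ)/def2-SVP in the gas phase, came out 0.9 kcal/mol too small, which counts as a hit. Set side by side, the barrier in electronic energy above the separated molecules at ωB97M-V/def2-TZVP//B3LYP-D3(BJ)/def2-SVP in the gas phase of the 3-furyl member lies 2.4 kcal/mol above that of the methoxycarbonyloxy member.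

Now I go to the transition states, one bond at a time. I need a scale for bond progress: the bond orders are of Wiberg's kind, in the IAO basis, at B3LYP-D3(BJ)/def2-SVP. The transition state is early in both members.

C4 carries the methylene with the varied group. I take C8-C4 now. C8-C4 at the transition state of the methoxycarbonyloxy member, 2.65 Å, is longer than that bond at the transition state of the 3-furyl member, 2.55 Å.

C3-C1 comes next, the bond at the other end of the alkyne. The two members are about the same in the C3-C1 distance, the share of its change in bond order that C3-C1 has made and the share of its change in bond order that C8-C4 has made, all at the transition state.

Now the balance within each member. C8-C4 at the transition state of the methoxycarbonyloxy member, 2.65 Å, is longer than C3-C1, 2.59 Å. By progress, at the transition state of the methoxycarbonyloxy member, C3-C1 and C8-C4 are about equally far along. I do the same for the other member. C3-C1 at the transition state of the 3-furyl member, 2.57 Å, and C8-C4, 2.55 Å, are about the same. By progress, at the transition state of the 3-furyl member, C8-C4 and C3-C1 are about equally far along.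

Where does the step end? The reaction energy in electronic energy between the separate, relaxed molecules of the two sides at ωB97M-V/def2-TZVP//B3LYP-D3(BJ)/def2-SVP in the gas phase for the 3-furyl member, -93.0 kcal/mol, is higher than that for the methoxycarbonyloxy member, -94.5 kcal/mol.

A second pair of barriers belongs here: the barrier in electronic energy above the separated molecules at B3LYP-D3(BJ)/def2-SVP in the gas phase for the methoxycarbonyloxy member, -7.4 kcal/mol, is lower than that for the 3-furyl member, -5.2 kcal/mol.

Does the C8-C4 distance at the transition state go along with the barrier?

In this pair the lower barrier in electronic energy above the separated molecules at ωB97M-V/def2-TZVP//B3LYP-D3(BJ)/def2-SVP in the gas phase goes with the longer C8-C4 distance at the transition state.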